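In `CCC[C@H:2]1[CH2:3][C:9](=O)[O:6]1>>CCC[CH:2]=[O:6].O=[C:9]=[CH2:3]`, the labelled reactant carries a propyl chain on C2, which also has one hydrogen and is the one stereocentre of the molecule. Next to C2 stands C3, a methylene group, and next to C3 stands C9, the carbonyl carbon of a lactone. O6 is the ring oxygen, and it closes the ester link between C9 and C2. The ring of this beta-lactone has four atoms, three carbons and one oxygen, and the carbonyl oxygen stands outside it, on C9.

Now the products. Butanal, `CCC[CH:2]=[O:6]`, contains C2 and O6; ketene, `[CH2:3]=[C:9]=O`, contains C3 and C9. Reading the atoms across the arrow, the ring divides along two opposite edges. C3-C2 breaks and O6-C9 breaks, and these two bonds share no atom. C2-O6 rises to a double bond, which is the carbonyl group of the aldehyde, and C3-C9 rises to a double bond, which is the carbon-carbon part of the ketene. All four ring bonds therefore change in the one step as written, and one molecule gives two.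

The substituents stay where they are. The propyl chain remains on C2 and the carbonyl oxygen remains on C9. Each hydrogen keeps its carbon: C2 has one in the reactant and one in the aldehyde, and C3 has two in the reactant and two in the ketene. In the reactant C9 has single bonds to C3 and O6 and a double bond to its oxygen, and in the ketene it is the central carbon, with a double bond on each side. C2 has four different substituents in the reactant and three in the aldehyde, so the stereocentre is gone in the product.

How high is the barrier to this cleavage?

Energies are electronic, at B3LYP-D3(BJ)/def2-SVP; the barrier is counted from the minimum at the reactant end of the path; each number in a solvent rests on single points at the gas-phase geometries and is set against the gas phase; 0.5 kcal/mol or less counts as about the same. For the cleavage of the ring the calculation finds a barrier of 53.7 kcal/mol in the gas phase. The conductor-like model raises the barrier by 1.4 kcal/mol in acetonitrile and raises it by 0.8 kcal/mol in toluene. SMD raises the barrier by 1.8 kcal/mol in acetonitrile and raises it by 1.2 kcal/mol in toluene. For each solvent the two continuum models, the conductor-like one and SMD, give barriers within 0.5 kcal/mol of each other. The charges are IAO charges. The labelled atoms are C2, C3, C9 and O6, the ring atoms of `CCC[C@H:2]1[CH2:3][C:9](=O)[O:6]1` as drawn, and at them C3-C2 and O6-C9 break, and C3-C9 and C2-O6 each rise to a double bond. Signs aside, the labelled atoms bear 0.25 e more charge at the transition state than at the reactant end of the path. Take 100 steps computed alike whose labelled atoms bear over 0.10 e more charge, signs aside, at the transition state: acetonitrile in the conductor-like model lowers the barrier in 64 of them, leaves it about the same in 20 and raises it in 16; this step is among the 16 with the higher barrier; in SMD acetonitrile raises this step's barrier.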